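On seeing `C[C:6]1=[C:7](Oc2ccccc2)[CH2:2][C:3](=O)[O:9][CH2:4]1>>C[C:6]([C:7](Oc1ccccc1)=[CH2:2])=[CH2:4].O=[C:3]=[O:9]` the forecaster thought of a six-membered ring shedding its ester end as carbon dioxide. The step drawn here, read from left to right, is a retro-hetero-Diels-Alder loss of carbon dioxide from a 3,6-dihydro-2-pyranone to a diene.

Let us read the drawing slowly, marker in hand. The ring runs C6, C7, C2, C3, O9, C4 and closes back on C6. C6 and C7 share the ring's double bond. C6 carries a methyl group and C7 carries the phenoxy group. C3 carries the carbonyl oxygen. C2 is the methylene between C7 and C3, and C4 is the methylene between C6 and O9. We mark the two bonds that break, C2-C3 and C4-O9. On the right of the arrow we see what the electrons have to do. C7-C6 drops to a single bond. C2-C7 rises to a double bond, and so does C6-C4. O9-C3 gains double-bond character in the departing carbon dioxide.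

Now we follow the forecaster, who had only this drawing. The forecaster reasoned that the carbon-oxygen bond would be the weaker of the two breaking bonds. The forecaster thought C2-C3 would also be well stretched at the saddle point. Both bonds should be partway broken there, and the forecaster judged the transition state central. On the energy, the forecaster argued that two ring bonds must break with only partial compensation from the new bonds. It reasoned that this cost would set the height of the barrier. The phenoxy group and the methyl group should feed in electron density, and they should lower that barrier relative to an unsubstituted ring.

With those thoughts on the left of the board, we turn to the calculation and write its numbers on the right. A word on our units: energies are given in electronic energy at B3LYP-D3(BJ)/def2-SVP in the gas phase, unless something else is named, and a barrier is counted from the reactant at its lowest located minimum.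

How high is the climb? We can take the medium up front. Going from the gas phase to a conductor-like polarizable continuum model of acetonitrile at B3LYP-D3(BJ)/def2-SVP, in electronic energy, lowers the barrier, counted from the reactant at its lowest located minimum, by 3.3 kcal/mol. Going from the gas phase to a conductor-like polarizable continuum model of toluene at B3LYP-D3(BJ)/def2-SVP, in electronic energy, lowers the barrier, counted from the reactant at its lowest located minimum, by 1.7 kcal/mol. Back in the gas phase, we can vary the method on the same geometries. Changing the basis set gives a 30.1 kcal/mol barrier in electronic energy above the reactant at its lowest located minimum at B3LYP-D3(BJ)/def2-TZVP//B3LYP-D3(BJ)/def2-SVP in the gas phase. Changing the functional gives a 38.7 kcal/mol barrier in electronic energy above the reactant at its lowest located minimum at M06-2X/6-311+G(d,p)//B3LYP-D3(BJ)/def2-SVP in the gas phase. Another functional gives a 37.6 kcal/mol barrier in electronic energy above the reactant at its lowest located minimum at PBE0-D3(BJ)/def2-SVP//B3LYP-D3(BJ)/def2-SVP in the gas phase. Our reference number for this board is a 32.4 kcal/mol barrier in electronic energy above the reactant at its lowest located minimum at B3LYP-D3(BJ)/def2-SVP in the gas phase. The blind forecast of 39.0 kcal/mol for the barrier in electronic energy above the reactant at its lowest located minimum at B3LYP-D3(BJ)/def2-SVP in the gas phase came out 6.6 kcal/mol too high.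

Next we take the geometry, one breaking bond at a time. The optimised structures have C2-C3 at 1.52 Å at the reactant end of the path, and then C2-C3 at 1.67 Å at the transition state. The forecast of 2.30 Å for C2-C3 came out 0.63 Å too long. The second bond on our list runs from C4-O9 at 1.43 Å at the reactant end of the path to C4-O9 at 2.20 Å at the transition state. The forecast of 2.08 Å for C4-O9 came out 0.12 Å too short, which counts as a hit.

What does the motion over the saddle look like? The saddle point has a single imaginary frequency of 357i cm-1. Of the stretching of the two breaking bonds in the imaginary mode, C4-O9 makes up 79%.

We turn to the bonding now, and bond orders are Wiberg bond orders in the IAO basis and charges are IAO charges. Let us go around the ring with the marker. On the carbon side the saddle point shows a C2-C7 bond order of 1.16 at the transition state and a C6-C4 bond order of 1.51. Between them stands a C7-C6 bond order of 1.30. In the departing fragment we write down an O9-C3 bond order of 1.48.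

The oxygen that leaves the ring deserves a look at both ends, so we write O9 with a charge of -0.33 e at the reactant end of the path and O9 with a charge of -0.46 e at the transition state. Its old partner in the ring reads C4 with a charge of -0.04 e at the reactant end of the path and C4 with a charge of -0.11 e at the transition state.

That leaves the two breaking bonds themselves, and the question of where the saddle point stands between the two ends. The bond order of C2-C3 at the transition state, 0.74, is larger than that of C4-O9, 0.27. C2-C3 stands at 23% of its change in bond order at the transition state, and C4-O9 stands at 71% of its change in bond order. On average the two breaking bonds stand at 47% of their change in bond order. The blind forecast that the transition state would be central holds: this is a central transition state.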